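Begin at the reactant end of the path, before any bond has started to change. Take the reaction as drawn: `CC[N:2]=[N+:3]=[N-:8].C[C:1]1=[CH:6]C1>>CC[N:2]1[N:3]=[N:8][C@:1]2(C)C[C@H:6]12`. As drawn, from left to right, this step is a 1,3-dipolar cycloaddition of an azide to an alkene.

What do you have on the left? Two molecules. One is ethyl azide, `CC[N:2]=[N+:3]=[N-:8]`: a chain of three nitrogens, N2, N3 and N8, with an ethyl group on N2. Look at the formal charges on that chain: plus on N3, the middle nitrogen, and minus on N8, the free end. The other molecule is methylcyclopropene, `C[C:1]1=[CH:6]C1`: a three-membered carbon ring in which a double bond joins C1 and C6. The remaining ring atom is a methylene carbon, bonded to both of them.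

What sits on the reacting carbons? C1 carries a methyl group, and C6 carries a hydrogen. And on the reacting nitrogens? N2 carries the ethyl group, and N8 carries no group at all. You therefore have two unlike ends on each partner, and you should keep track of which end meets which.

Which bonds form? Read them off the product, `CC[N:2]1[N:3]=[N:8][C@:1]2(C)C[C@H:6]12`. N2-C6 forms, and N8-C1 forms. The nitrogen with the ethyl group is now joined to the carbon with the hydrogen, and the free end of the azide is joined to the carbon with the methyl group.

What happens to the bonds already there? N2-N3 drops to a single bond, and C6-C1 drops to a single bond. N3-N8 is drawn double on both sides of the arrow. No bond breaks as drawn, and the formal charges of the azide are gone from the product.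

What does the product look like? It has a five-membered ring of N2, N3, N8, C1 and C6, and this ring shares the C6-C1 bond with the three-membered ring. The ethyl group stays on N2, and the methyl group stays on C1. C1 now bears N8, C6, the methyl group and the methylene carbon. C6 bears N2, C1, the methylene carbon and its hydrogen.

At the saddle point, the reacting atoms N2, N3, N8, C1 and C6 form a ring of five atoms.

At B3LYP-D3(BJ)/def2-SVP in the gas phase: electronic energies, counted from the complex of the two partners; a bond's progress is the share made of its change in Wiberg bond order between the path's two ends. The step has a barrier of 14.9 kcal/mol and a reaction energy of -47.9 kcal/mol. At the saddle point N2-C6 measures 2.23 Å (bond order 0.26) and N8-C1 measures 2.27 Å (bond order 0.25). On the mean the two forming bonds have come 25% of their way at the saddle point; the 434 steps of its class computed alike show a median of 35%, eight of ten between 26% and 39%: this step lies at the lower edge of that span, within a point of its end. Cut in two at their median reaction energy, -21.0 kcal/mol, these steps part so: the more downhill half has its saddle points at a median of 34%, the other half at 37%: in this class the bonds have come less far at the saddle points of the more downhill steps; this step is of the more downhill half. Beside two other classes computed alike, from the most downhill on, each with its median reaction energy and the median of how far the bonds have come at its saddle points: a 1,3-dipolar cycloaddition of a nitrile ylide to an alkene, 166 steps: -61.9 kcal/mol, 23%; this step's class, 434 steps: -21.0 kcal/mol, 35%; a [2+2] cycloreversion of a cyclobutanone to a ketene and an alkene, 32 steps: +22.7 kcal/mol, 52%. Within 9 points of the median of this step's class: there lie eight of ten or more of its steps, and so much a next step of the class has to allow for; less far the more downhill that next step is. At the more reliable ωB97M-V/def2-TZVP the median reaction energy for the 1,3-dipolar cycloaddition of a nitrile ylide to an alkene would be about -70 kcal/mol in place of -61.9 kcal/mol.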